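Two conjugated dienes meet the same aldehyde, `C=CC=O`: `C=C/C=C/c1cccs1`, which carries a 2-thienyl group, and `C=C/C=C/C(F)(F)F`, which carries a trifluoromethyl group. Nothing else differs between the two reactions. With labels, the 2-thienyl member reads `c1csc(/[CH:9]=[CH:7]/[CH:6]=[CH2:1])c1.O=C[CH:2]=[CH2:4]>>O=C[C@@H:2]1[C@@H:9](c2cccs2)[CH:7]=[CH:6][CH2:1][CH2:4]1`. The varied group sits on C9, a terminal carbon of the diene, and the other terminus, C1, is a methylene end. In the aldehyde, C2 bears the formyl group and C4 is the methylene end. Two bonds form, C1-C4 and C9-C2, and the reacting atoms make a ring of six atoms at a transition state that is exo, with the formyl group s-cis to the C4-C2 double bond, in both members. C6-C7 rises to a double bond, while C1-C6, C7-C9 and C4-C2 each drop to a single bond. The varied group therefore stands on an atom that gains a bond.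

The forecaster expected electronics to decide the comparison. The forecaster reasoned that a conjugating ring on C9 would raise the occupied orbital of the diene and narrow its gap to the empty orbital of the aldehyde. It reasoned that the ring would also delocalise positive charge developing toward C9. The trifluoromethyl group was expected to pull density out of the diene and widen that gap. It should also give no conjugative stabilisation to that charge. The forecaster concluded that the 2-thienyl member would have the lower barrier and guessed a size for the gap.

What follows is electronic energy at ωB97M-V/def2-TZVP on geometries from B3LYP-D3(BJ)/def2-SVP in the gas phase wherever nothing else is named, with each barrier counted from the separated molecules. The blind forecast that the 2-thienyl member would have the lower barrier holds: the barrier in electronic energy above the separated molecules at ωB97M-V/def2-TZVP//B3LYP-D3(BJ)/def2-SVP in the gas phase for the 2-thienyl member, 15.9 kcal/mol, is lower than that for the trifluoromethyl member, 18.0 kcal/mol. In the calculation, the barrier in electronic energy above the separated molecules at ωB97M-V/def2-TZVP//B3LYP-D3(BJ)/def2-SVP in the gas phase of the 2-thienyl member lies 2.1 kcal/mol below that of the trifluoromethyl member. On the size of that gap, the blind forecast of 4.0 kcal/mol for the gap by which the 2-thienyl member would lie below the other, both barriers taken in electronic energy above the separated molecules at ωB97M-V/def2-TZVP//B3LYP-D3(BJ)/def2-SVP in the gas phase, came out 1.9 kcal/mol too large, which counts as a hit.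

Each transition state can now be taken apart bond by bond. The varied group stands on C9. The bond to take up next is C9-C2, the one that closes on that atom. By bond order is meant the Wiberg bond order in the IAO basis, at B3LYP-D3(BJ)/def2-SVP. The share of its change in bond order that C9-C2 has made at the transition state of the trifluoromethyl member, 24%, is larger than that at the transition state of the 2-thienyl member, 17%. Within each member, the two forming bonds can then be set side by side. C1-C4 is further along than C9-C2 at the transition state of the trifluoromethyl member, and at the transition state of the 2-thienyl member, C9-C2 is less advanced than C1-C4. Two further measures of progress remain. The two members are about the same in the mean share of their change in bond order that the two forming bonds have made and the share of its change in bond order that C1-C4 has made, all at the transition state. The synchronicity puts one figure on how evenly the bonds change. The synchronicity at the transition state of the 2-thienyl member, 0.53, is smaller than that at the transition state of the trifluoromethyl member, 0.69. As for the position on the path, the transition state is early in both members.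

The step then runs on to the six-membered rings of `O=C[C@H]1CCC=C[C@@H]1c1cccs1` and `O=C[C@H]1CCC=C[C@@H]1C(F)(F)F`. At the end of the step, the reaction energy in electronic energy between the separate, relaxed molecules of the two sides at ωB97M-V/def2-TZVP//B3LYP-D3(BJ)/def2-SVP in the gas phase for the 2-thienyl member, -41.2 kcal/mol, is higher than that for the trifluoromethyl member, -46.7 kcal/mol. For a second pair of barriers, the barrier in electronic energy above the separated molecules at B3LYP-D3(BJ)/def2-SVP in the gas phase for the trifluoromethyl member, 10.1 kcal/mol, is higher than that for the 2-thienyl member, 7.9 kcal/mol.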